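Let us put the starting material on the board, `C[C:7](=O)[C:2](=O)[C:6](N)=[O:1]`, and read it from left to right. We have a methyl group on C7, and C7 is a carbonyl carbon. Next to it stands C2, a carbonyl carbon as well, with carbon neighbours on both sides. Then comes C6, the carbon of the amide group, which carries the amino group and the oxygen O1. So we see three carbonyl groups in a row, and the reacting atoms are C7, C2, C6 and O1.

Now the product, `C[C:7](=O)[O:1][C:6](N)=[C:2]=O`. The acetyl group has left C2 and sits on O1. That means the new bond C7-O1 forms and the old bond C2-C7 breaks. As drawn, C6-O1 drops to a single bond and C2-C6 rises to a double bond, so C2 ends up with two double bonds, one to its own oxygen and one to C6. C6 keeps its amino group throughout. The atoms O1, C6, C2 and C7 are linked in a chain in the reactant, and the migrating carbon C7 has to reach from one end of it to the other. At the transition state the reacting atoms form a ring of four atoms.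

What do we want to know? How does the path look as a whole? Where on it does the transition state lie? How do the two bonds to C7 stand at the points we can look at? And how high is the barrier?

Two conventions for the board. For the bonds, by bond order is meant the Wiberg bond order in the IAO basis. For the energies, what follows is electronic energy at B3LYP-D3(BJ)/def2-SVP in the gas phase wherever nothing else is named, with each barrier counted from the minimum at the reactant end of the path.

On the overall form, the path has a single stage. We walk along it from the reactant end and keep our eyes on C7 and its two partners, C2 and O1. At our opening stop, at 24% of the stretch of the path in which the bonds change the electronic energy at B3LYP-D3(BJ)/def2-SVP in the gas phase is 29.0 kcal/mol above the minimum at the reactant end of the path, with C7-O1 at 2.16 Å (bond order 0.11), C2-C7 at 1.85 Å (0.69).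

Next we ask each of these two bonds where its change reaches the midpoint. For the bond that forms, C7-O1 reaches half of its change at 65% of the stretch of the path in which the bonds change. For the bond that breaks, C2-C7 reaches half of its change at 55% of that stretch.

Where does the top of the path lie? In the calculation, the transition state lies at 73% of that stretch. In terms of progress, judged by how far the bond changes have come, the transition state is late. The same two distances around C7 are what we look at there: at 73% of the stretch of the path in which the bonds change the electronic energy at B3LYP-D3(BJ)/def2-SVP in the gas phase is 60.9 kcal/mol above the minimum at the reactant end of the path, with C7-O1 at 1.58 Å (bond order 0.64), C2-C7 at 2.34 Å (0.20).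

Now the height. The path's own level yields a barrier in electronic energy above the minimum at the reactant end of the path at B3LYP-D3(BJ)/def2-SVP in the gas phase that comes to 60.9 kcal/mol. A single-point energy on the same geometries gives a barrier in electronic energy above the minimum at the reactant end of the path at ωB97M-V/def2-TZVP//B3LYP-D3(BJ)/def2-SVP in the gas phase that comes to 62.6 kcal/mol.

What remains is the product end of the stretch, where we look at the acetyl carbon and its two partners once again: at 100% of the stretch of the path in which the bonds change the electronic energy at B3LYP-D3(BJ)/def2-SVP in the gas phase is 48.5 kcal/mol above the minimum at the reactant end of the path, with C7-O1 at 1.40 Å (bond order 0.91), C2-C7 at 2.66 Å (0.01).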